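The nitrone `CC/[CH:9]=[N+:7](/C)[O-:6]` carries an ethyl group on C9 and a methyl group on N7; N7 bears the formal positive charge and O6 the formal negative one. Its partner, the imine `C/[CH:2]=[N:4]/C`, has a methyl group on C2 and another on N4. C9 and C2 each also hold one hydrogen, and each is joined by a double bond to a nitrogen, N7 and N4 respectively. The product as drawn is `CC[C@H:9]1[N:7](C)[O:6][N:4](C)[C@H:2]1C`. That structure is a five-membered ring. Its ethyl group stays on C9, and methyl groups stand on C2, N4 and N7. C9 is now bonded to C2, and O6 to N4, so C9-C2 and O6-N4 are the two bonds that form. C9-N7 drops to a single bond, and C2-N4 drops to a single bond as well.

The step drawn here, read from left to right, is a 1,3-dipolar cycloaddition of a nitrone to an imine. This way round is one of two ways in which these two partners could add; calculation alone does not settle which way such partners take in an experiment.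

The transition state treated here has the exo shape. The drawn structures give neither the height of the barrier nor the place of the transition state on the path, and the calculation has to supply both. On the path, the atoms to watch are C9, C2, O6 and N4. For the numbers that now come in, unless something else is named, an energy here is an electronic energy at B3LYP-D3(BJ)/def2-SVP in the gas phase and a barrier is counted from the complex of the two partners. As for the bonds, bond orders are Wiberg bond orders in the IAO basis. Along the path the bonds change in one stage.

Where on the path does the transition state lie? 51% of the stretch of the path in which the bonds change lies before the transition state. Early or late is judged here by the bond orders: on average the two forming bonds have come 48% of their way at the transition state (early under 40%, late over 60%), which makes it central; the place on the way, in per cent of the stretch, is a second measure.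

What lengths and bond orders do C9-C2 and O6-N4 have around the transition state? The point at 50% of the stretch of the path in which the bonds change has an electronic energy at B3LYP-D3(BJ)/def2-SVP in the gas phase of 32.0 kcal/mol above the complex of the two partners, with 1.91 Å for C9-C2 (bond order 0.54), 2.24 Å for O6-N4 (0.31).

How high is the barrier? In the calculation this comes to a barrier of 32.0 kcal/mol at B3LYP-D3(BJ)/def2-SVP in the gas phase, in electronic energy, above the complex of the two partners. Beside it stands a barrier of 36.3 kcal/mol at ωB97M-V/def2-TZVP//B3LYP-D3(BJ)/def2-SVP in the gas phase, in electronic energy, above the complex of the two partners.

C9-C2 and O6-N4 are then read once more at a second point of the path: the point at 76% of the stretch of the path in which the bonds change has an electronic energy at B3LYP-D3(BJ)/def2-SVP in the gas phase of 26.4 kcal/mol above the complex of the two partners, with 1.63 Å for C9-C2 (bond order 0.86), 1.94 Å for O6-N4 (0.58). The point at 76% of that stretch is not the path's end: its energy stands 12.2 kcal/mol above the minimum at the product end of the path. The calculation gives a 14.2 kcal/mol reaction energy at B3LYP-D3(BJ)/def2-SVP in the gas phase, in electronic energy, between the minima at the two ends of the path.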